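`CO[C@@H:7]1[C:6](=O)[CH:5]=[C:9]1c1ccccc1F`

Four ring atoms carry this case. C7 is the saturated ring carbon: it bears a methoxy group and one hydrogen, it is bonded to C6 and C9, and it is the one stereocentre of the molecule as drawn. C6 is the carbonyl carbon of the ring. C5 bears only a hydrogen and is joined to C9 by the ring double bond. C9 carries the fluorophenyl group, with the fluorine ortho to the point of attachment. The methoxy group and the aryl group thus stand on neighbouring ring carbons, C7 and C9.

The reaction as drawn is `CO[C@@H:7]1[C:6](=O)[CH:5]=[C:9]1c1ccccc1F>>CO/[CH:7]=[C:9](/c1ccccc1F)[CH:5]=[C:6]=O`. The step drawn here, read from left to right, is an electrocyclic ring opening of a cyclobutenone to a vinylketene.

Read from the two structures, C6-C7 breaks and the four-membered ring is gone. C6-C5 rises to a double bond, and C6 becomes the ketene carbon that bears the oxygen. C9-C7 rises to a double bond, and C5-C9 drops to a single bond. The methoxy group stays on C7 and the fluorophenyl group stays on C9. The drawings fix which bonds change; they give no energy and no position for the saddle point.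

The forecaster reasoned that the methoxy group on C7 would act as a strong pi donor at a carbon of the breaking bond. It expected the oxygen lone pair to mix into the developing pi system and to stabilize the transition state. The forecaster expected that help to bring the barrier down. The forecaster expected the opening of the four-membered ring to help the climb as well. A single figure for the barrier should come from weighing these two effects. The forecaster pictured the breaking bond partly elongated at the transition state and the pi system partly delocalized. It concluded that the transition state should lie in the middle between reactant and product. The forecaster expected no intermediate and no second event along the path. Bond cleavage and pi reorganization should proceed together through one transition state.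

The path is now followed from the reactant end toward the product end, and two conventions apply from here on. Unless something else is named, an energy here is an electronic energy at B3LYP-D3(BJ)/def2-SVP in the gas phase, and a barrier is counted from the minimum at the reactant end of the path. Further, by bond order is meant the Wiberg bond order in the IAO basis.

The quantity to follow is the length and bond order of the ring bond that breaks. At 2% of the stretch of the path in which the bonds change the electronic energy at B3LYP-D3(BJ)/def2-SVP in the gas phase is 14.4 kcal/mol above the minimum at the reactant end of the path, with C6-C7 at 1.68 Å (bond order 0.83).

The next place of interest is the saddle point itself. Where on the path does it lie? The transition state comes at 52% of the stretch of the path in which the bonds change. On its position, the blind forecast that the transition state would be central holds: judged by how far the bond changes have come, the transition state is central. C6-C7 is half changed at 46% of the stretch of the path in which the bonds change.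

How high does the saddle point stand? The calculation finds a barrier in electronic energy above the minimum at the reactant end of the path at B3LYP-D3(BJ)/def2-SVP in the gas phase that comes to 34.5 kcal/mol. Beside it stands a barrier in electronic energy above the minimum at the reactant end of the path at ωB97M-V/def2-TZVP//B3LYP-D3(BJ)/def2-SVP in the gas phase that comes to 38.9 kcal/mol. The blind forecast of 25.0 kcal/mol for the barrier in electronic energy above the minimum at the reactant end of the path at B3LYP-D3(BJ)/def2-SVP in the gas phase came out 9.5 kcal/mol too low. As to the shape of the profile, the blind forecast that the path would run in one stage holds: the path has a single stage.

Beyond the saddle point the same ring bond deserves a second look. At 75% of the stretch of the path in which the bonds change the electronic energy at B3LYP-D3(BJ)/def2-SVP in the gas phase is 29.1 kcal/mol above the minimum at the reactant end of the path, with C6-C7 at 2.35 Å (bond order 0.17). The point at 75% of that stretch is not the path's end: its energy stands 24.8 kcal/mol above the minimum at the product end of the path. The calculation gives a 4.3 kcal/mol reaction energy in electronic energy between the minima at the two ends of the path at B3LYP-D3(BJ)/def2-SVP in the gas phase.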